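You have one bond to make and two to break in `COC(=O)C[C:3](C)([CH3:7])[Se@:4](C)=[O:1]>>COC(=O)C[C:3](C)=[CH2:7].C[Se:4][OH:1]`: H7-O1 forms, while H7-C7 and C3-Se4 break. As drawn, from left to right, this step is a selenoxide syn elimination. What does the reactant hold? It is a methyl ester, and from its carbonyl carbon a single methylene group leads to C3. That carbon is quaternary: it bears the methylene group, a plain methyl group, the methyl carbon C7 that carries H7, and the selenium atom Se4. And Se4? It bears a methyl group and O1, drawn with a double bond, and it is a stereocentre as drawn. Which atoms react? They form a chain in the reactant: H7 on C7, C7 on C3, C3 on Se4, Se4 on O1. What is new in the products? C7-C3 rises to a double bond, giving the alkene ester `[CH2:7]=[C:3](C)CC(=O)OC`, with C7 as a methylene end. In `C[Se:4][OH:1]`, O1 now bears the former H7 and a single bond to Se4, and Se4 bears its methyl group and O1. Both barriers are electronic energies in the gas phase, counted from the reactant at its lowest located minimum, on geometries from B3LYP-D3(BJ)/def2-SVP. Between B3LYP-D3(BJ)/def2-SVP and ωB97M-V/def2-TZVP this step's barrier moves by +7.8 kcal/mol: from 16.6 kcal/mol to 24.4 kcal/mol. The 151 steps of its class computed alike show +7.8 kcal/mol in the median for that change, eight of ten between +6.2 kcal/mol and +9.4 kcal/mol: this step lies inside that span. Take what B3LYP-D3(BJ)/def2-SVP gives for the barrier of a next step computed alike, add the class's median, and the result estimates the ωB97M-V/def2-TZVP barrier within an allowance of 1.6 kcal/mol: among the steps counted the allowance covered eight of ten or more. Left as they are, this step's two barriers are 7.8 kcal/mol apart; after the median is added the sum, 24.4 kcal/mol, stands 0.0 kcal/mol away, within the allowance. None of the 151 steps counted is this step.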